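What stays the same on both sides of this step: the chlorine pattern on one ring, the hydrazone arm on the other, and the piperidine acid at the end of the tail.

`O=C(O)[C@H]1CCCN(CCN/N=[CH:2]/[c:8]2ccc[cH:6][c:9]2-[c:4]2[cH:3]cc(Cl)c[c:5]2[Cl:10])C1`

C4-C9 joins the ring bearing both chlorines to the ring bearing the hydrazone arm, and that link is what moves. No bond forms or breaks: this is a rotation about the bond between two aromatic rings, by way of the flat form. Around C4-C9, C3 bears a hydrogen, C5 bears a chlorine, C6 bears a hydrogen and C8 bears an alkene or imine carbon. In the flat form C5 lines up with C6, and C3 with C8. Only this passage was computed, not the one that brings C5 past C8.

Before any calculation, the forecaster looked at the drawing and counted the groups flanking the moving bond: a chlorine on one ring, the hydrazone carbon on the other, and only hydrogens on the remaining edges. The rings ought to start well twisted, the thinking went, because the chlorine and the hydrazone arm cannot avoid each other or the opposite ring's edges, and conjugation across the bond is too weak to flatten it much. This flat passage looked like the kinder of the possible routes, with Cl10 sliding by H6 and the hydrazone carbon sliding by H3, leaving each large group to meet only a hydrogen. Still, both clashes strike at once, and the one at the arm seemed the worse of the pair. Relief seemed available: the arm can turn out of the ring plane, the central bond can stretch, the ring bonds can splay, and H2 or the nitrogen can tilt away from H3. The long tail lies far off and seemed to matter little beyond stray contacts. Adding the cost of both clashes and taking some off for this bending gave the forecaster a figure for the barrier.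

Barriers are gas-phase electronic energies above the starting form. No DFT was run here: OrbMol v2 is a neural network potential fitted to ωB97M-V/def2-TZVPD data; only one starting conformer was followed. The calculated path has a saddle point 18.2 kcal/mol above the start and a return barrier of 17.1 kcal/mol. The second minimum sits 1.1 kcal/mol above the first. At the saddle point the twist of one ring against the other comes to 5°; it is about 70° at the start and about 60° at the end. The dihedral angle C5-C4-C9-C8 is 175° at the saddle point. Along the C5 and C6 edge, the nearest approach on that side is Cl10···H6 at 2.24 Å. Over at C3 and C8, the nearest approach on that side is H3···H2 at 1.98 Å. C4-C9 reads 1.51 Å at the saddle point, against 1.49 Å at the start and 1.49 Å at the end. At the saddle point the angle C3-C4-C9 comes to 120°; it is 121° at the start and 119° at the end.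

The guess for the barrier, 14.0 kcal/mol, lay 4.2 kcal/mol too low. The forecast of 66° for the twist at the start was about 4° too narrow.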